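`C/[CH:1]=[CH:3]/[CH:8]=[CH:4]/Cl.O=C/[CH:6]=[CH:2]/Cl`

The forecaster thought of a ring closure in which the four carbons of one molecule add across the carbon-carbon double bond of the other. The drawn structures show what has to happen. The bond C1-C2 forms and the bond C4-C6 forms, and a cyclohexene results. In it C3-C8 rises to a double bond, while C1-C3 drops to a single bond. C1 bears a methyl group and C4 a chlorine; C2 bears a chlorine and C6 the aldehyde group. For the naming that is used below, partner A is `C/[CH:1]=[CH:3]/[CH:8]=[CH:4]/Cl`, which bears C1, C3, C4 and C8, and partner B is `O=C/[CH:6]=[CH:2]/Cl`, which bears C2 and C6.

On the geometry, the forecaster reasoned that the two new bonds should differ in length. It reasoned that both C1 and C2 carry a substituent, so that this contact would be the more open one. The forecaster thought that C2 was the better acceptor end of the enal, but it judged that the donor end of the four-carbon chain would be better paired at the other terminus. C1-C2 was therefore expected to be the longer of the two contacts, and C4-C6 was expected to be the more advanced one. The forecaster concluded that the difference between the two would be moderate and that the saddle point would stand midway between the two sides. On the barrier, the forecaster argued that the aldehyde would activate the double bond only moderately and that methyl and chlorine would raise the filled orbital of the chain only mildly. It reasoned that the cost of bringing two molecules together should then be added to the electronic part.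

The located saddle point is an endo, s-cis arrangement in which the reacting atoms form a ring of six atoms, and it has a single imaginary frequency of 454i cm-1. The optimised structure has C1-C2 at 2.10 Å at the transition state. The forecast of 2.30 Å for C1-C2 is 0.20 Å longer than the calculated value. The other contact appears as C4-C6 at 2.39 Å. For this bond, the forecast of 2.15 Å for C4-C6 is 0.24 Å shorter than the calculated value.

How far the bonds have come is a question for the bond orders, and a definition is needed: by bond order is meant the Wiberg bond order in the IAO basis, by charge the IAO charge, at B3LYP-D3(BJ)/def2-SVP. In these terms C1-C2 stands at 45% of its change in bond order at the transition state, and C4-C6 stands at 26% of its change in bond order. The calculation adds that on average the two forming bonds stand at 36% of their change in bond order. On where the saddle point stands along the path, the blind forecast that the transition state would be central does not hold: the saddle point is early.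

The direction of electron flow can be read from the frontier orbitals and the fragment charges. In the orbital energies, the gap from the HOMO of partner A to the LUMO of partner B at B3LYP-D3(BJ)/def2-SVP, 3.9 eV, is smaller than the gap from the HOMO of partner B to the LUMO of partner A at B3LYP-D3(BJ)/def2-SVP, 6.3 eV. At the saddle point partner A has given up 0.15 e of charge at the transition state.

There remains the height of the barrier, and here a convention applies throughout: barriers are counted from the separated molecules; unless something else is named they are given in free energy (low modes after Grimme, 1 M), in the gas phase, at ωB97M-V/def2-TZVP//B3LYP-D3(BJ)/def2-SVP. A split of the electronic part into its contributions is available: the 21.4 kcal/mol of electronic energy to distort partner A, the 13.9 kcal/mol of electronic energy to distort partner B and the electronic interaction energy of -25.8 kcal/mol between them add up to the barrier of 9.5 kcal/mol in electronic energy above the separated molecules at B3LYP-D3(BJ)/def2-SVP in the gas phase. The choice of functional and basis set matters for the free energy: the barrier in free energy (low modes after Grimme, 1 M) above the separated molecules in the gas phase, always with the saddle point and the minima on both sides as optimised at B3LYP-D3(BJ)/def2-SVP, comes to 24.0 kcal/mol at B3LYP-D3(BJ)/def2-SVP, 29.6 kcal/mol at B3LYP-D3(BJ)/def2-TZVP, 27.5 kcal/mol at M06-2X/6-311+G(d,p), 34.2 kcal/mol at ωB97X-D/def2-TZVP and 31.4 kcal/mol at ωB97M-V/def2-TZVP. The product side is described by a reaction energy of -27.2 kcal/mol in free energy (low modes after Grimme, 1 M) between the separate, relaxed molecules of the two sides at ωB97M-V/def2-TZVP//B3LYP-D3(BJ)/def2-SVP in the gas phase. The reference value for the climb is a barrier of 31.4 kcal/mol in free energy (low modes after Grimme, 1 M) above the separated molecules at ωB97M-V/def2-TZVP//B3LYP-D3(BJ)/def2-SVP in the gas phase. The blind forecast of 29.0 kcal/mol for the barrier in free energy (low modes after Grimme, 1 M) above the separated molecules at ωB97M-V/def2-TZVP//B3LYP-D3(BJ)/def2-SVP in the gas phase lies 2.4 kcal/mol under the calculated value.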